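On seeing `CC` beside `NC(N)=NO`, the forecaster thought of a four-centre arrangement, and it expected such a tight cycle to carry a heavy intrinsic cost. The forecaster reasoned that the migrating hydrogen would have to be shared between carbon and nitrogen in a bent geometry. It reasoned too that the pi part of the carbon-nitrogen double bond would have to be given up while the new sigma bonds were only partly built.

The drawn structures fix what has to change. In the labelled reaction `C[CH3:1].N[C:9](N)=[N:4]O>>C[CH2:1][C:9](N)(N)[NH:4]O`, C1 is a methyl carbon of ethane and H1 is one of its hydrogens. C9 is the carbon that bears the two amino groups, and N4 is the nitrogen that bears the hydroxyl group. Between the reactants and the product, C1-C9 forms, H1-N4 forms and C1-H1 breaks. C9-N4 drops to a single bond. The product is one molecule, `C[CH2:1][C:9](N)(N)[NH:4]O`, in which C9 has four single bonds: to the ethyl carbon, to two amino nitrogens and to N4.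

For the barrier, the forecaster argued from both partners. The carbon-hydrogen bond of ethane was thought to be unactivated, so the forecaster expected it to release its hydrogen reluctantly. The two amino groups should, in the forecaster's view, feed electron density toward C9 and make it a poorer target for the incoming carbon. The hydroxyl group was expected to take some basicity from N4, so its pull on H1 should be weak. The forecaster concluded that nothing in either partner would ease the step, and it expected a very high barrier.

For the look of the transition state, the forecaster judged the bonds given up and the bonds made to be roughly in balance. With a high barrier and balanced energetics, it expected a central transition state. The breaking bond to hydrogen should then be stretched well beyond its normal length, and the forming bond to nitrogen should still be elongated.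

The RGD1 data set reports no path followed from this saddle point at a DFT level; it assigned the saddle point to this reaction with a trained classifier. The saddle point and the energies are the set's: electronic energies at B3LYP-D3/TZVP in the gas phase, each side as the set optimised it, each molecule on its own. Ours, at B3LYP-D3(BJ)/def2-SVP on the set's geometries, are the bond orders (Wiberg, IAO basis) and the IAO charges.

The geometry of the saddle point comes before the energies. The reacting atoms C1, H1, N4 and C9 form a ring of four atoms there. On the nitrogen side of the hydrogen, the optimised structure has H1-N4 at 1.10 Å at the transition state. Against this length, the forecast of 1.30 Å for H1-N4 came out 0.20 Å too long. On the carbon side of the same hydrogen, the structure shows C1-H1 at 1.89 Å. The forecast of 1.45 Å for C1-H1 came out 0.44 Å too short. The carbon-carbon side of the ring has C1-C9 at 2.66 Å.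

The bond orders describe the same picture in another measure. The hydrogen carries an H1-N4 bond order of 0.63 and a C1-H1 bond order of 0.21. The two carbons share a C1-C9 bond order of 0.11, and the former double bond has a C9-N4 bond order of 1.12. Each forming or breaking bond can also be given as a share of its own change between reactant and product. For the hydrogen: C1-H1 stands at 79% of its change in bond order, and H1-N4 stands at 69% of its change in bond order. For the carbon-carbon bond, C1-C9 stands at 12% of its change in bond order. How evenly the three changes are spread is expressed by a synchronicity of 0.61 at the transition state. As a mean over these bonds, the three forming and breaking bonds have made 53% of their change in bond order on average at the transition state. On where the saddle point stands between the two sides, the blind forecast that the transition state would be central holds: the transition state is central.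

The energies remain. The two sides of the reaction differ by a reaction energy of 4.0 kcal/mol. For the back reaction, the calculation finds a 76.7 kcal/mol reverse barrier above the product. In the forward direction the saddle point has a barrier above the separate reactants that comes to 80.7 kcal/mol. Set beside that value, the blind forecast of 62.0 kcal/mol for the barrier came out 18.7 kcal/mol too low.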